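`O=[C:7]1CO[CH2:8][O:2]1`

Look at the labels C7, C8 and O2 in `O=[C:7]1CO[CH2:8][O:2]1>>O=[CH:7]CO[CH:8]=[O:2]`, and at H8, a hydrogen that starts on C8: which bonds between them have to be made and broken? The steps of one class all share one pattern of changing bonds between the same elements; in this step a carbon-hydrogen bond forms, a carbon-hydrogen bond breaks, a carbon-oxygen bond breaks and a carbon-oxygen single bond becomes a double bond; the members are steps that start from one molecule, taken from two public data sets and computed anew. Of a structure only the changing bonds, and which of them have an atom in common, decide on membership; 9 non-hydrogen atoms is the largest member's size.

What is the reactant? It is a cyclic ester, a ring of five atoms. Walk round it and you meet C7, which carries a doubly bonded oxygen outside the ring, then a methylene carbon, then the ring's ether oxygen, then C8, then O2, which is bonded back to C7. What sits at C8? You find H8 and a second hydrogen, and C8 is bonded to two oxygens, O2 and the ether oxygen. Now take the changes one at a time. C8-H8 breaks and C7-H8 forms. C7-O2 breaks, and that opens the ring. C8-O2 rises to a double bond. And what do you have in the product? You have an open chain with an aldehyde at C7, which now bears the former H8, and a formate ester at C8, with O2 as its carbonyl oxygen. At the saddle point, the reacting atoms C7, H8, C8 and O2 form a ring of four atoms.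

On geometries from B3LYP-D3(BJ)/def2-SVP throughout: electronic energies in the gas phase, with barriers from the minimum at the reactant end of the path. The barrier of this step: 76.7 kcal/mol at M06-2X/def2-TZVP; 73.7 kcal/mol at ωB97M-V/def2-TZVP; the move, -3.0 kcal/mol. The class's own record, 64 steps computed alike: a median move of -2.3 kcal/mol, eight of ten from -2.9 kcal/mol to -1.5 kcal/mol: this step lies under the lower end of that span. For a next step of this class computed alike, add the class's median to its barrier at M06-2X/def2-TZVP and allow 0.8 kcal/mol either way for the barrier at ωB97M-V/def2-TZVP: the sum lay that near in eight of ten or more of the steps counted. If nothing is added, this step's barrier at M06-2X/def2-TZVP is 3.0 kcal/mol off the one at ωB97M-V/def2-TZVP; with the median added the sum reads 74.4 kcal/mol and misses by 0.7 kcal/mol: within the allowance; that allowance is the span's longer side from the median: a step can lie beyond the end nearer the median and within the allowance. This step is itself among the 64 steps counted.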